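Take this reaction with me, and keep the labels in view: `CC(C)/[CH:6]=[S+:8]/[O-:1].C/[CH:9]=[CH:7]/c1ccoc1>>CC(C)[C@@H:6]1[S:8][O:1][C@H:9](C)[C@H:7]1c1ccoc1`. Two bonds have to be made, C6-C7 and O1-C9. Beyond those two, C6-S8 drops to a single bond and C7-C9 drops to a single bond; you can read both off the drawing. Notice that the reaction as drawn asks you to break nothing outright: every pair of atoms bonded on the left stays bonded on the right.

Now walk through the partners. In the left-hand molecule, C6 carries a hydrogen and an isopropyl group and is double-bonded to S8. S8 carries the formal positive charge, and O1, attached to S8, carries the formal negative charge. So you have a chain of three atoms, C6, S8 and O1, and the new bonds go to the two ends of that chain. In the alkene, C7 and C9 are joined by the double bond; C9 carries a methyl group and C7 carries a furan ring. Each of C6, C7 and C9 has one hydrogen on both sides of the arrow. C6 meets C7 and O1 meets C9, so the carbon with the methyl group ends up on oxygen, and the carbon with the furan ring ends up on C6. In the drawn product, S8 and O1 are both formally uncharged. Go round the product and you pass C6, S8, O1, C9 and C7 and come back to C6: a ring of five atoms.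

As drawn, from left to right, this step is a 1,3-dipolar cycloaddition of a sulfine (a thiocarbonyl oxide) to an alkene.

Before we talk about the bonds along the path, a word of convention: charges are IAO charges and bond orders are Wiberg bond orders in the IAO basis. Do C6-C7 and O1-C9 change one after the other, or together? Along the path C6-C7 and O1-C9 change together. Along the path the bonds change in one stage.

Now to the heights along the way. What follows is electronic energy at B3LYP-D3(BJ)/def2-SVP in the gas phase wherever nothing else is named, with each barrier counted from the complex of the two partners. This step's numbers are for its endo transition state. Endo and exo go by the alkene's methyl group here, and not by its aryl group. Where does the transition state lie? The transition state comes at 49% of the stretch of the path in which the bonds change. Judged by how far the bond changes have come, the transition state is early. How high is it? The climb comes out as a barrier of 16.9 kcal/mol in electronic energy above the complex of the two partners at B3LYP-D3(BJ)/def2-SVP in the gas phase. Right beside it stands a barrier of 24.5 kcal/mol in electronic energy above the complex of the two partners at ωB97M-V/def2-TZVP//B3LYP-D3(BJ)/def2-SVP in the gas phase.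

Now turn to the two new bonds, C6-C7 and O1-C9, and read their lengths. 50% into the stretch of the path in which the bonds change, the electronic energy at B3LYP-D3(BJ)/def2-SVP in the gas phase stands at 16.9 kcal/mol above the complex of the two partners; C6-C7 is 2.24 Å long (bond order 0.38), O1-C9 is 2.12 Å long (0.35).

Go on along the path, and keep watching the same pair, C6-C7 and O1-C9. 96% into that stretch the energy stands at -18.0 kcal/mol; C6-C7 is 1.72 Å long (bond order 0.90), O1-C9 is 1.56 Å long (0.88).

Mind you, the point at 96% of that stretch is not the path's end: its energy stands 12.8 kcal/mol above the minimum at the product end of the path. The calculation finds a reaction energy in electronic energy between the minima at the two ends of the path at B3LYP-D3(BJ)/def2-SVP in the gas phase that comes to -30.8 kcal/mol. A basis as small as def2-SVP describes oxidised sulfur poorly. B3LYP-D3(BJ)/def2-SVP puts this step's reaction energy too low: on the same geometries ωB97M-V/def2-TZVP gives -27.2 kcal/mol.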